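The dipole `[CH:8]#[N+:5][O-:3]` is a chain of three heavy atoms: C8 bears one hydrogen, N5 a formal positive charge, O3 a formal negative one. In the alkene `CC/[CH:7]=[CH:6]/C=O`, C7 bears the ethyl group and C6 the aldehyde group. In the product `CC[C@H:7]1[O:3][N:5]=[CH:8][C@@H:6]1C=O` the bonds C8-C6 and O3-C7 are new bonds, and a ring of five atoms has closed. The triple bond C8-N5 drops to a double bond, and C6-C7 drops to a single bond.

How high should the climb be? The forecaster reasoned that the conjugated aldehyde would ease the addition. It reasoned that the linear dipole would have to bend, and that the alkene would give up its conjugation with the aldehyde. From the small dipole and the open alkene it expected an easy approach.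

How much energy should come out? The forecaster reasoned that two pi bonds would be traded for two sigma bonds, and that the charge separation of the dipole would vanish in the ring. It expected the lost conjugation to take some of this back.

A convention comes before any energy: what follows is electronic energy at ωB97M-V/def2-TZVP on geometries from B3LYP-D3(BJ)/def2-SVP in the gas phase wherever nothing else is named, with each barrier counted from the separated molecules. For the saddle point, with the aldehyde carbonyl s-trans to the reacting double bond, the calculation gives a 13.0 kcal/mol barrier in electronic energy above the separated molecules at ωB97M-V/def2-TZVP//B3LYP-D3(BJ)/def2-SVP in the gas phase. The blind forecast of 13.0 kcal/mol for the barrier in electronic energy above the separated molecules at ωB97M-V/def2-TZVP//B3LYP-D3(BJ)/def2-SVP in the gas phase was exactly right, which counts as a hit.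

On the product side there is a -44.5 kcal/mol reaction energy in electronic energy between the separate, relaxed molecules of the two sides at ωB97M-V/def2-TZVP//B3LYP-D3(BJ)/def2-SVP in the gas phase. As for that quantity, the blind forecast of -44.0 kcal/mol for the reaction energy in electronic energy between the separate, relaxed molecules of the two sides at ωB97M-V/def2-TZVP//B3LYP-D3(BJ)/def2-SVP in the gas phase was 0.5 kcal/mol too high, which counts as a hit.

What does the kind of energy change? With the vibrations at rest included, going from electronic energy to electronic energy with zero-point energy at B3LYP-D3(BJ)/def2-SVP in the gas phase raises the barrier, counted from the separated molecules, by 1.3 kcal/mol. For the next kind, going from electronic energy to enthalpy at B3LYP-D3(BJ)/def2-SVP in the gas phase moves the barrier, counted from the separated molecules, by 0.4 kcal/mol, which counts as about the same. The same saddle point then has a 24.9 kcal/mol barrier in free energy (harmonic, 1 atm) above the separated molecules at ωB97M-V/def2-TZVP//B3LYP-D3(BJ)/def2-SVP in the gas phase. With the low modes treated otherwise it has a 25.4 kcal/mol barrier in free energy (low modes after Grimme, 1 atm) above the separated molecules at ωB97M-V/def2-TZVP//B3LYP-D3(BJ)/def2-SVP in the gas phase.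

The standard state of a free energy for dissolved species is a fixed concentration of one mole per litre for every species, where a gas has a fixed pressure. At that standard state the computed value is a 23.1 kcal/mol barrier in free energy (harmonic, 1 M) above the separated molecules at ωB97M-V/def2-TZVP//B3LYP-D3(BJ)/def2-SVP in the gas phase.

From where is the count made? The two partners can form a complex, and from it the optimised structures yield a 17.3 kcal/mol barrier in electronic energy above the complex of the two partners at ωB97M-V/def2-TZVP//B3LYP-D3(BJ)/def2-SVP in the gas phase.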